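Take `OC/N=[N:2]\C=[CH2:9]>>[H]/[C-:9]=C/[NH+:2]=N\CO`: N2-H9 forms and C9-H9 breaks. A hydrogen-nitrogen bond forms and a carbon-hydrogen bond breaks: this pattern the step shares with the other members of its class, steps that start from one molecule, all from two public data sets, all recomputed at one level. For the class it counts which bonds change and which of them share an atom, nothing else in the molecule; no member has more than 9 non-hydrogen atoms.

Now read the drawing with me. What is the reactant? It is `[CH2:9]=C/[N:2]=N\CO`, an open chain with no formal charge, built round a nitrogen-nitrogen double bond. Which nitrogen is which? N2 is the one that carries the vinyl group, and its neighbour across the double bond carries a hydroxymethyl group. Where do you find C9? It is the terminal carbon of that vinyl group, a methylene end with two hydrogens, and H9 is one of them. One carbon stands between C9 and N2, and that carbon bears one hydrogen of its own. N2 bears no hydrogen in the reactant. What do the two changing bonds have in common? They share H9, which is bound to C9 on the left of the arrow and to N2 on the right. What is new in the product, `[H]/[C-:9]=C/[NH+:2]=N\CO`? N2 now bears the former H9 and a formal positive charge, and C9 bears one hydrogen and a formal negative charge.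

Both barriers count from the minimum at the reactant end of the path, at B3LYP-D3(BJ)/def2-SVP, with geometries and harmonic frequencies of that level, as an ideal gas at 298.15 K and 1 atm; in this class one molecule passes through the saddle point. A free energy of activation holds more than the electronic barrier: the changes in zero-point energy and thermal enthalpy, and the entropy change times minus the temperature. This step's barrier: 57.9 kcal/mol in electronic energy, 54.9 kcal/mol in free energy; the correction is -3.0 kcal/mol. Among 197 steps of this class the correction runs from -4.4 kcal/mol to -3.0 kcal/mol in four cases of five, with -3.7 kcal/mol as its median; the step told here lies at the upper end of that range. Taking 3.7 kcal/mol off the electronic barrier of each of these steps gave the one in free energy to within 0.7 kcal/mol in at least four cases in five: the margin to keep. Applied here the rule yields 54.2 kcal/mol, the calculation 54.9 kcal/mol; that leaves 0.7 kcal/mol, which is inside the margin.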